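Two bonds must form in `COC(=O)[C:3](C#N)=[N+:6]=[N-:4].COC[CH:8]=[S:2]>>COC[C@@H:8]1[N:4]=[N:6][C@@:3](C#N)(C(=O)OC)[S:2]1`: C3-S2 and N4-C8. C3-N6 drops to a single bond, and S2-C8 drops to a single bond as well. Nothing is cut apart as drawn: every pair of atoms joined in a reactant stays joined in the product. C3 bears the cyano group and the ester group and ends as a ring carbon bonded to S2. C8 bears the methoxymethyl group and ends bonded to both S2 and N4. The ring that closes, made up of C8, N4, N6, C3 and S2, has five atoms.

The step drawn here, read from left to right, is a 1,3-dipolar cycloaddition of a diazo compound to a thiocarbonyl group.

What number, then, is the barrier of this step? One saddle point can be quoted in several kinds of energy, at several levels of theory and in several media, so how far apart do those quotations lie, and which way does each change go?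

Start from one fixed convention. Unless something else is named, an energy here is an electronic energy at ωB97M-V/def2-TZVP on geometries from B3LYP-D3(BJ)/def2-SVP in the gas phase and a barrier is counted from the separated molecules. The calculation gives the saddle point a 13.4 kcal/mol barrier in electronic energy above the separated molecules at ωB97M-V/def2-TZVP//B3LYP-D3(BJ)/def2-SVP in the gas phase.

Now the kind of energy changes while the saddle point stays put. Zero-point energy is the first term to come in, and the step then shows a 14.3 kcal/mol barrier in electronic energy with zero-point energy above the separated molecules at ωB97M-V/def2-TZVP//B3LYP-D3(BJ)/def2-SVP in the gas phase. Enthalpy brings a 14.0 kcal/mol barrier in enthalpy above the separated molecules at ωB97M-V/def2-TZVP//B3LYP-D3(BJ)/def2-SVP in the gas phase. Free energy comes next, and the saddle point stands at a 26.9 kcal/mol barrier in free energy (harmonic, 1 atm) above the separated molecules at ωB97M-V/def2-TZVP//B3LYP-D3(BJ)/def2-SVP in the gas phase. With the low modes treated differently, the figure becomes a 28.1 kcal/mol barrier in free energy (low modes after Grimme, 1 atm) above the separated molecules at ωB97M-V/def2-TZVP//B3LYP-D3(BJ)/def2-SVP in the gas phase. The standard state of a free energy for dissolved molecules is the reference concentration at which each species is taken to be present, a fixed molarity in place of a fixed gas pressure. On that footing the harmonic treatment gives a 25.0 kcal/mol barrier in free energy (harmonic, 1 M) above the separated molecules at ωB97M-V/def2-TZVP//B3LYP-D3(BJ)/def2-SVP in the gas phase. The low-mode treatment gives a 26.2 kcal/mol barrier in free energy (low modes after Grimme, 1 M) above the separated molecules at ωB97M-V/def2-TZVP//B3LYP-D3(BJ)/def2-SVP in the gas phase.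

The geometries now stay as they are and the level of theory changes. The barrier in electronic energy above the separated molecules in the gas phase, always with the saddle point and the minima on both sides as optimised at B3LYP-D3(BJ)/def2-SVP, comes to 7.9 kcal/mol at B3LYP-D3(BJ)/def2-SVP, 16.0 kcal/mol at B3LYP/6-31G(d), 11.4 kcal/mol at B3LYP-D3(BJ)/def2-TZVP, 7.2 kcal/mol at PBE0-D3(BJ)/def2-SVP and 13.4 kcal/mol at ωB97M-V/def2-TZVP. Each of three levels can also be read against the level of the geometries. Taking them in turn, set against B3LYP-D3(BJ)/def2-SVP, B3LYP/6-31G(d)//B3LYP-D3(BJ)/def2-SVP raises the barrier, counted from the separated molecules, by 8.1 kcal/mol; both barriers are in electronic energy in the gas phase. Next, set against B3LYP-D3(BJ)/def2-SVP, B3LYP-D3(BJ)/def2-TZVP//B3LYP-D3(BJ)/def2-SVP raises the barrier, counted from the separated molecules, by 3.5 kcal/mol; both barriers are in electronic energy in the gas phase. The third case is this: set against B3LYP-D3(BJ)/def2-SVP, PBE0-D3(BJ)/def2-SVP//B3LYP-D3(BJ)/def2-SVP moves the barrier, counted from the separated molecules, by 0.7 kcal/mol: the two values count as about the same; both barriers are in electronic energy in the gas phase.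

Two solvents, each treated by two continuum models, come at the end. At B3LYP-D3(BJ)/def2-SVP, in electronic energy, a conductor-like polarizable continuum model of acetonitrile in place of the gas phase raises the barrier, counted from the separated molecules, by 2.2 kcal/mol. With the second model, at B3LYP-D3(BJ)/def2-SVP, in electronic energy, the SMD (solvation model based on density) continuum model of acetonitrile in place of the gas phase raises the barrier, counted from the separated molecules, by 1.5 kcal/mol. For the other solvent, at B3LYP-D3(BJ)/def2-SVP, in electronic energy, a conductor-like polarizable continuum model of toluene in place of the gas phase raises the barrier, counted from the separated molecules, by 1.2 kcal/mol. With its second model, at B3LYP-D3(BJ)/def2-SVP, in electronic energy, the SMD (solvation model based on density) continuum model of toluene in place of the gas phase moves the barrier, counted from the separated molecules, by 0.8 kcal/mol: the two values count as about the same.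

The path closes with a -9.1 kcal/mol reaction energy in electronic energy between the minima at the two ends of the path at B3LYP-D3(BJ)/def2-SVP in the gas phase. The step also shows a -16.2 kcal/mol reaction energy in electronic energy between the minima at the two ends of the path at ωB97M-V/def2-TZVP//B3LYP-D3(BJ)/def2-SVP in the gas phase.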